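The methyl member: `C[CH:1]=[C:9]=O.COC(C[CH:8]=[O:2])OC>>COC(C[C@@H:8]1[C@@H:1](C)[C:9](=O)[O:2]1)OC`

The bromo member: `O=[C:9]=[CH:1]Br.COC(C[CH:8]=[O:2])OC>>COC(C[C@@H:8]1[C@@H:1](Br)[C:9](=O)[O:2]1)OC`

The two reactions shown share their class: either one, taken from left to right as drawn, is a [2+2] cycloaddition of a ketene with a carbonyl compound to a beta-lactone.

Same in both: the aldehyde on the left-hand side, with carbonyl carbon C8 and carbonyl oxygen O2; a methylene joins C8 to a carbon bearing two methoxy groups. Its partner on the left is a ketene each time, with C1 doubly bonded to C9 and C9 doubly bonded to its oxygen. The right-hand side of each reaction is one molecule, a beta-lactone, and its ring has four members. For both members the bond changes read the same. C1-C8 forms, and C9-O2 forms. C1-C9 drops to a single bond, and C8-O2 drops to a single bond, so no atom pair loses its bond entirely. The ring runs C1, C8, O2, C9, with the remaining oxygen on C9 as a carbonyl group outside it. The one changed group is the substituent on C1: a methyl group in the methyl member, a bromine atom in the bromo member. On the left-hand side it sits right on C1, an atom whose bonds change. On the right-hand side it is on that same atom, now a ring carbon bonded to C8 and C9.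

The reaction energies compared are electronic ones, for the gas phase; the four numbers rest on the structures optimised at B3LYP-D3(BJ)/def2-SVP; which member has the lower, that is the more negative, reaction energy is said only for differences above 1.0 kcal/mol; either member's reaction energy is a difference between the separate, relaxed molecules of the two sides: right-hand side less left-hand side.

The methyl member's reaction energy at B3LYP/def2-SVP amounts to -30.2 kcal/mol, the bromo member's to -32.5 kcal/mol: the bromo member is lower in reaction energy by 2.3 kcal/mol.

Taken at B3LYP-D3(BJ)/def2-SVP, the reaction energy is -35.8 kcal/mol in the methyl member's case and -38.9 kcal/mol in the bromo member's; the bromo member's reaction energy is the lower of the two, by 3.1 kcal/mol.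

Run the bromo member's reaction forwards and the methyl member's backwards, on paper: the energy of that exchange is the bromo member's reaction energy less the methyl member's.

Putting B3LYP-D3(BJ)/def2-SVP in place of B3LYP/def2-SVP shifts the methyl member's reaction energy by -5.6 kcal/mol and the bromo member's by -6.4 kcal/mol; the difference was -2.3 kcal/mol and becomes -3.1 kcal/mol: a change of 0.8 kcal/mol.

For this class the count runs over 461 pairs, which draw on 357 reactions: one reaction energy shifts by 5.4 kcal/mol and a pair's difference by 0.9 kcal/mol (median sizes); in eight pairs out of ten the difference changes by 1.5 kcal/mol at most; for the 396 pairs that can be ranked at B3LYP/def2-SVP, the ranking at B3LYP-D3(BJ)/def2-SVP is the same in 379, reversed in none and too close to call in 17; this pair was itself counted.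

If a further pair from the class is to be judged, the difference at B3LYP/def2-SVP is kept as the estimate at B3LYP-D3(BJ)/def2-SVP, with 1.5 kcal/mol either way covering eight cases out of ten; in 379 of the 396 ranked pairs the lower member stays the same; the 0.9 kcal/mol of a difference compares with 5.4 kcal/mol for a reaction energy on its own: at least double; whether either level is right in itself, these counts do not say.

The rule, applied to this pair, misses by 0.8 kcal/mol, within the 1.5 kcal/mol allowed; the bromo member stays the lower member, at B3LYP/def2-SVP and at B3LYP-D3(BJ)/def2-SVP.

How often such an estimate holds was counted on some computed cases of the class; for further cases it may hold less often.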